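The bonds that have to be broken in `CC(C)(C)[C@H:4]1[CH2:6][CH2:1][C:8]1=O>>CC(C)(C)[CH:4]=[CH2:6].O=[C:8]=[CH2:1]` are C1-C6 and C4-C8; no bond has to be made between atoms that are not already joined. The step drawn here, read from left to right, is a [2+2] cycloreversion of a cyclobutanone to a ketene and an alkene. The reactant `CC(C)(C)[C@H:4]1[CH2:6][CH2:1][C:8]1=O` has a four-membered ring of C4, C6, C1 and C8. C8 is the carbonyl carbon, joined to C1 and C4 in the ring and to oxygen by a double bond. C4 carries a hydrogen and the tert-butyl group, and it is the one stereocentre drawn. C6 and C1 are methylene carbons. C6 ends up with C4 in the alkene `[CH2:6]=[CH:4]C(C)(C)C`, where C6-C4 rises to a double bond. C1 ends up with C8 in the ketene `[CH2:1]=[C:8]=O`, where C1-C8 rises to a double bond. The alkene as drawn has no stereocentre. Every barrier here is an electronic energy at B3LYP-D3(BJ)/def2-SVP; barriers are heights above the reactant at its lowest located minimum; no structure was relaxed in a solvent model: each such model acts on the gas-phase geometries as they are. The barrier of this step is 51.8 kcal/mol in a conductor-like polarizable continuum model of acetonitrile, 53.0 kcal/mol in the SMD (solvation model based on density) continuum model of acetonitrile, and the shift is +1.2 kcal/mol. In the class as counted, 53 steps, the shift of the barrier has +1.1 kcal/mol as its median and +0.8 kcal/mol to +1.4 kcal/mol as the span of eight in ten; this step belongs to those counted and lies within that span. As for a further step of this class, the class's rule gives that step's barrier in the SMD model of acetonitrile as the one in the conductor-like model of acetonitrile plus 1.1 kcal/mol; the margin that goes with the estimate is 0.3 kcal/mol, the span's greatest distance from the median; the margin takes up the spread of the shift: how near a continuum model comes to a real solvent is another matter. Worked through for this step, 51.8 kcal/mol plus 1.1 kcal/mol equals 52.9 kcal/mol, while the SMD model of acetonitrile gives 53.0 kcal/mol; the gap, 0.1 kcal/mol, lies inside the margin; without the 1.1 kcal/mol of the rule the gap is 1.2 kcal/mol.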